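`C[C:4](=[O:2])[N:7](C)[Si:1](C)(C)C(F)(F)F>>C/[C:4]([O:2][Si:1](C)(C)C(F)(F)F)=[N:7]\C`

`C[C:4](=[O:2])[N:7](C)[Si:1](C)(C)c1ccoc1>>C/[C:4]([O:2][Si:1](C)(C)c1ccoc1)=[N:7]\C`

The two reactions shown share their class: either one, taken from left to right as drawn, is a 1,3-shift of a silyl group from nitrogen to oxygen.

One group on Si1 is the whole change between the two structures: a trifluoromethyl group in the trifluoromethyl member, a 3-furyl ring in the 3-furyl member. On the left-hand side of each reaction I see an amide with silicon on its nitrogen: C4 carries a methyl group and a double bond to O2, and N7 holds a methyl group and Si1. Si1 has two methyl groups besides the varied group. On the right-hand side of each reaction, the silyl group stands on oxygen, and the nitrogen has its methyl group and no silicon. For both members, Si1-O2 is the new bond and Si1-N7 is lost. C4-O2 drops to a single bond, and N7-C4 rises to a double bond. The varied group sits directly on Si1, an atom whose bonds change, on both sides of each reaction. The trifluoromethyl group is joined to Si1 through its carbon, and the 3-furyl ring through a ring carbon. That joining carbon stands two bonds from N7 on the left-hand side and two bonds from O2 on the right-hand side.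

Reaction energies are ranked with their signs, the more negative being the lower, and not ranked at 1.0 kcal/mol or less apart; only the kind of energy changes; level and medium stay B3LYP-D3(BJ)/def2-SVP and the gas phase; both reaction energies are defined alike: the difference between the reactant and the product, each at its lowest located minimum, with the left-hand side subtracted; reactants and products keep the structures optimised at B3LYP-D3(BJ)/def2-SVP, where their harmonic frequencies are computed as well; a molecule's zero-point-corrected energy takes in, beside the electronic energy, the energy that its harmonic vibrations keep at absolute zero.

In electronic energy the reaction energy of the trifluoromethyl member is 6.2 kcal/mol and that of the 3-furyl member 4.6 kcal/mol; the difference comes to 1.6 kcal/mol, and the lower value belongs to the 3-furyl member.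

The trifluoromethyl member has a reaction energy of 5.4 kcal/mol in the zero-point-corrected energy, the 3-furyl member one of 4.0 kcal/mol: the 3-furyl member is lower in reaction energy by 1.4 kcal/mol.

The difference, the 3-furyl member's reaction energy less the trifluoromethyl member's, is itself a reaction energy: that of a formal exchange, the 3-furyl member's reaction run forwards and the trifluoromethyl member's run backwards.

From electronic energy to the zero-point-corrected energy, -0.8 kcal/mol is the shift of the trifluoromethyl member's reaction energy and -0.6 kcal/mol that of the 3-furyl member's; the difference was -1.6 kcal/mol and becomes -1.4 kcal/mol: a change of 0.2 kcal/mol.

For this class the count runs over 216 pairs, which draw on 160 reactions: this change of the kind of energy shifts a reaction energy by 0.4 kcal/mol and the difference within a pair by 0.2 kcal/mol, median sizes; in eight pairs out of ten the difference changes by at most 0.3 kcal/mol; a lower member is named in electronic energy in 95 pairs; in the zero-point-corrected energy that member stays lower in 87, gives way in none, and the call is too close in 8; that count includes this pair.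

For one more pair from the class, the difference in electronic energy serves as the estimate in the zero-point-corrected energy, to within 0.3 kcal/mol eight times out of ten; the lower member stays the lower in 87 of 95 pairs that can be ranked; one reaction energy alone shifts by 0.4 kcal/mol in the median, at least double the 0.2 kcal/mol of a difference; the 0.3 kcal/mol reflects how the differences scatter, not how accurate the harmonic treatment is.

Carried over unchanged, this pair's difference would be off by 0.2 kcal/mol, within the 0.3 kcal/mol allowed; the 3-furyl member stays the lower member, in electronic energy and in the zero-point-corrected energy.

How often such an estimate holds was counted on some computed cases of the class; for further cases it may hold less often.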